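The forecaster had the drawn structures in front of it, the list of bonds that change, the level of theory and the medium, and it had no computed number of any kind: no energy, no distance. The step it faced is this one: `COC(OC)[C@H:3](C(C)C)[C:5](=O)[N:6]=[N+:8]=[N-:2]>>COC(OC)[C@H:3](C(C)C)[N:6]=[C:5]=O.[N:8]#[N:2]`. As drawn, from left to right, this step is a Curtius rearrangement.

Read the left side atom by atom. C3 carries a hydrogen, an isopropyl group and a carbon with two methoxy groups, and C3 is joined to the carbonyl carbon C5. C5 is joined to N6, N6 to N8, and N8 to the end nitrogen N2, a chain of three nitrogens. On the right side C3 is joined to N6, C5 sits between N6 and its oxygen, and N8 and N2 have left as dinitrogen. So C3-N6 forms, C3-C5 breaks and N6-N8 breaks, while C5-N6 rises to a double bond and N8-N2 to a triple bond. C3 moves across from C5 to N6 and keeps its three other substituents.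

The forecaster pictured C3 as a migrating carbon that would carry some positive character at the transition state. It reasoned that the isopropyl group and the acetal carbon on C3 would stabilise that charge and bring the barrier down somewhat. It reasoned that the acetal oxygens would withdraw electrons mildly and offset part of that help. The forecaster concluded with one figure for the barrier that weighed these two effects.

For the geometry the forecaster expected dinitrogen loss to be well progressed at the transition state. It expected N6-N8 to be stretched strongly as the nitrogen detached. It expected C3-C5 to stretch only in part, with C3 bridging C5 and N6. The forecaster judged that the transition state would be central overall, with nitrogen loss ahead and migration only partly along.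

How high is the step? Energies are given in electronic energy at ωB97M-V/def2-TZVP//B3LYP-D3(BJ)/def2-SVP in the gas phase, unless something else is named, and a barrier is counted from the reactant at its lowest located minimum. The calculation arrives at a barrier of 27.9 kcal/mol in electronic energy above the reactant at its lowest located minimum at ωB97M-V/def2-TZVP//B3LYP-D3(BJ)/def2-SVP in the gas phase. The blind forecast of 28.0 kcal/mol for the barrier in electronic energy above the reactant at its lowest located minimum at ωB97M-V/def2-TZVP//B3LYP-D3(BJ)/def2-SVP in the gas phase came out 0.1 kcal/mol too high, which counts as a hit. Between the two sides of the step the calculation has a reaction energy in electronic energy between the separate, relaxed molecules of the two sides at ωB97M-V/def2-TZVP//B3LYP-D3(BJ)/def2-SVP in the gas phase that comes to -53.4 kcal/mol.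

Next comes the geometry, one bond at a time. Take C3-C5 to begin with. The optimised structures give a C3-C5 distance of 1.51 Å at the reactant end of the path and a C3-C5 distance of 1.59 Å at the transition state. The forecast of 1.85 Å for C3-C5 came out 0.26 Å too long. On the nitrogen side, the path runs from an N6-N8 distance of 1.24 Å at the reactant end of the path to an N6-N8 distance of 1.80 Å at the transition state. The forecast of 1.70 Å for N6-N8 came out 0.10 Å too short, which counts as a hit. The new bond C3-N6 has a C3-N6 distance of 2.18 Å, and the path closes with a C3-N6 distance of 1.45 Å at the product end of the path.

How far has each bond moved at the top of the climb? Bond orders are Wiberg bond orders in the IAO basis and charges are IAO charges, at B3LYP-D3(BJ)/def2-SVP. The three bonds that form or break carry a C3-N6 bond order of 0.16 at the transition state, a C3-C5 bond order of 0.78 and an N6-N8 bond order of 0.48. Beside them, C5-N6 and N8-N2 show a C5-N6 bond order of 1.45 and an N8-N2 bond order of 2.87. The bond order of C3-C5 at the transition state, 0.78, is larger than that of N6-N8, 0.48. Counted as a share of the whole change, N6-N8 has covered 67% of the way to its product bond order at the transition state. On the carbon side, C3-C5 has covered 20% of the way to its product bond order, and C3-N6 has covered 15% of the way to its product bond order. Set side by side, N6-N8 is further along than C3-C5 at the transition state. The three forming and breaking bonds have made 34% of their change in bond order on average at the transition state. The blind forecast that the transition state would be central does not hold: this is an early transition state.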